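What happens between these two molecules, atom by atom, and what can I carry over to the next step of this kind?

Start with the groups at the reacting atoms, as drawn here: `C/[N+:7]([CH2-:6])=[CH:5]/C.CO[C:8]#[C:4]C>>CO[C:8]1=[C:4](C)[CH2:6][N:7](C)[C@H:5]1C`. The left-hand molecule is a chain of three atoms, C5, N7 and C6: C5 bears a methyl group and one hydrogen, N7 bears a methyl group and the formal positive charge, and C6 is a methylene end with the formal negative charge. Its partner has two different ends: C8 bears a methoxy group and C4 bears a methyl group.

As drawn, from left to right, this step is a 1,3-dipolar cycloaddition of an azomethine ylide to an alkyne.

Two new bonds stand on the product side: C5-C8 joins the methyl-bearing carbon of the ylide to the methoxy end of the alkyne, and C6-C4 joins the methylene end to the methyl end. The C5-N7 double bond drops to a single bond. The C8-C4 triple bond of the alkyne appears as a double bond in the product. The product is one neutral ring of five atoms, one nitrogen and four carbons. Both formal charges are gone, and N7 carries three single bonds. C5 now bears four different substituents and is drawn with a defined configuration.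

Only the level of the energy changes: the geometries are those of B3LYP-D3(BJ)/def2-SVP; a reaction energy is the difference between the separate, relaxed molecules of the two sides; electronic energies in the gas phase are used throughout. This step's reaction energy reads -89.5 kcal/mol at B3LYP-D3(BJ)/def2-SVP and -81.8 kcal/mol at B3LYP-D3(BJ)/def2-TZVP; that is a shift of +7.7 kcal/mol. Among the 482 steps counted for this class, the shift has its median at +7.2 kcal/mol; +5.8 kcal/mol to +8.2 kcal/mol holds eight of ten; this step is among those counted and lies inside that span. As to a further step of the class, its reaction energy at B3LYP-D3(BJ)/def2-SVP plus 7.2 kcal/mol stands for the one at B3LYP-D3(BJ)/def2-TZVP, usually to within 1.4 kcal/mol (how far the span above reaches from its median); that margin is on the change of level alone. Applied to this step, the rule turns -89.5 kcal/mol into -82.3 kcal/mol (plus 7.2 kcal/mol); at B3LYP-D3(BJ)/def2-TZVP the calculation gives -81.8 kcal/mol; 0.5 kcal/mol apart, inside the margin.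

How often such an estimate holds was counted on some computed cases of the class; for further cases it may hold less often.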